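Two bonds have to be made in `C=C[C:5]([CH:7]=[CH2:2])=[O:1].C1C[CH:6]=[CH:8]O1>>C=C[C:5]1=[CH:7][CH2:2][C@H:8]2OCC[C@H:6]2[O:1]1`: C2-C8 and O1-C6. Three double bonds give way: C5-O1, C2-C7 and C8-C6 each drops to a single bond.

As drawn, from left to right, this step is a hetero-Diels-Alder reaction of a heterodiene with an alkene.

What are the two molecules on the left? The ketone `C=C[C:5](=[O:1])[CH:7]=[CH2:2]` is divinyl ketone: the carbonyl carbon C5 holds O1 and two vinyl groups. The heterodiene is the chain O1, C5, C7, C2, and C2 is a terminal methylene. The ring partner `[CH:6]1=[CH:8]OCC1` has five ring atoms, four carbons and one oxygen, and its double bond joins C6 and C8. C8 is bonded to the ring oxygen and C6 to a ring methylene.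

What stands on the right? The product `C=C[C:5]1=[CH:7][CH2:2][C@H:8]2OCC[C@H:6]2[O:1]1` is one bicyclic molecule. Its new six-membered ring runs O1, C5, C7, C2, C8, C6, and it shares C8-C6 with the five-membered ring. C7-C5 rises to a double bond.

What sits at the reacting atoms? C5 bears the other vinyl group, and C7 bears one hydrogen. C2 is a ring methylene in the product. C8 and C6 each bear one hydrogen and one oxygen, the ring oxygen on C8 and O1 on C6, and both are drawn as stereocentres.

The comparison is of electronic energies in the gas phase; the geometries come from B3LYP-D3(BJ)/def2-SVP and stay the same at both levels; by reaction energy is meant the difference between the separate, relaxed molecules of the two sides.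

This step's reaction energy is -26.2 kcal/mol at B3LYP/def2-SVP and -33.0 kcal/mol at B3LYP-D3(BJ)/def2-SVP, a shift of -6.8 kcal/mol.

Within the class, over 174 counted steps, the shift has a median of -6.8 kcal/mol, eight of ten from -8.8 kcal/mol to -5.6 kcal/mol; among those counted, this step lies inside that span.

With a further step of this class in hand, take 6.8 kcal/mol off its reaction energy at B3LYP/def2-SVP to estimate the one at B3LYP-D3(BJ)/def2-SVP; the margin is 2.0 kcal/mol, that span's farthest reach from its median; the margin is on the shift between the two levels alone, not on how accurate either level is.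

On this step -26.2 kcal/mol less 6.8 kcal/mol gives -33.0 kcal/mol, which is the value computed at B3LYP-D3(BJ)/def2-SVP to the tenth.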